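Notes to self on `CC[N:9]1[C@H](C)[CH2:3]1>>CC[NH+:9]1[C@H](C)[CH-:3]1` and its propyl twin `CCC[N:9]1[C@H](C)[CH2:3]1>>CCC[NH+:9]1[C@H](C)[CH-:3]1`. Reading the drawings: N9 and C3 are neighbours in a three-membered ring, the third ring carbon carries a methyl group, and N9 carries the alkyl chain. H3 starts on C3. C3-H3 breaks and N9-H3 forms, which leaves a formal positive charge on N9 and a formal negative charge on C3. The three reacting atoms form a ring of three at the transition state.

What is changed: the chain on N9 is ethyl in `CCN1C[C@H]1C` and propyl in `CCCN1C[C@H]1C`. The chain sits on an atom that gains a bond, but the added methylene stands at the outer end of that chain, away from the ring.

The forecaster reasoned that the barrier would be set by things inside the ring. It reasoned that electron donation from a saturated chain to the nitrogen should level off after the nearest carbons. The propyl chain might push slightly more electron density onto the nitrogen, and that could steady the protonated nitrogen by a tiny amount. The forecaster expected the chain to leave the transfer site alone, and expected its flexibility to affect reactant and transition state almost equally. The two barriers should therefore come out alike, with only a tiny gap between them.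

For the convention, energies are given in electronic energy at ωB97M-V/def2-TZVP//B3LYP-D3(BJ)/def2-SVP in the gas phase, unless something else is named, and a barrier is counted from the minimum at the reactant end of the path. At this level the barrier of the ethyl member and that of the propyl member lie 0.1 kcal/mol apart, which counts as about the same. On which member comes out how: the forecast that the two barriers would come out about the same holds: the barrier for the propyl member, 66.3 kcal/mol, and that for the ethyl member, 66.4 kcal/mol, are about the same. On the size of the gap: the forecast of 0.2 kcal/mol for the gap between the two barriers came out 0.1 kcal/mol too large, which counts as a hit.

Now the two saddle points. A word on the scheme: the bond orders are of Wiberg's kind, in the IAO basis, at B3LYP-D3(BJ)/def2-SVP. N9-H3 is the bond on the substituted atom, and the calculation gives N9-H3 measuring 1.15 Å at the transition state of the ethyl member and N9-H3 measuring 1.16 Å at the transition state of the propyl member. Across the quantities at this point, the two members are about the same in the N9-H3 distance, the C3-H3 distance, the mean share of their change in bond order that the two forming and breaking bonds have made and the synchronicity, all at the transition state. As for position on the path, the transition state is late in both members. For where the step ends, the calculation finds that the reaction energy in electronic energy between the minima at the two ends of the path at ωB97M-V/def2-TZVP//B3LYP-D3(BJ)/def2-SVP in the gas phase for the propyl member, 49.7 kcal/mol, and that for the ethyl member, 49.8 kcal/mol, are about the same.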